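The bonds to make and break can be read off `C[C@H](N(C(=O)Nc1ccc(cc1)F)Cc1ccc([N+]([O-])=O)cc1)[C:1](=O)[O-:4].C[CH2:9][Br:2]>>c1c(ccc(c1)CN([C@@H](C)[C:1]([O:4][CH2:9]C)=O)C(Nc1ccc(F)cc1)=O)[N+]([O-])=O.[Br-:2]`: O4-C9 forms between the carboxylate oxygen and the methylene carbon of the bromoethane, and C9-Br2 breaks, which gives bromide. The rest of the substrate, with its nitrobenzyl and fluorophenyl groups, is drawn the same on both sides. What happens here is a displacement of halide from an alkyl halide by a carboxylate.

One saddle point stands between these two sides, and its barrier can be quoted as several numbers, all of them correct. How high is it? Which kind of energy is meant, and where does the count begin?

To fix the terms, gas-phase electronic energy is meant, counted from the separate molecules, if nothing else is said. The neural network potential OrbMol v2 supplied the energies and geometries.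

The calculation puts this step at a barrier of 8.1 kcal/mol, in electronic energy, above the separated molecules. That figure is bare electronic energy. What does it become as free energy? The treatment of low modes after Grimme gives each vibration an entropy between that of a harmonic oscillator and that of a free rotor, closer to the rotor the softer the vibration, while zero-point energy and enthalpy stay harmonic. For this step, free energy (298 K and 1 atm, Grimme's treatment of low modes) instead of electronic energy lifts the barrier from the separate molecules by 14.0 kcal/mol. The step then carries a barrier of 22.1 kcal/mol, in free energy, above the separated molecules. The path began from one initial conformer.

Now the zero of the count. Two partners give two candidates for it: the molecules apart, and the two lying together. The same saddle point also carries a barrier of 20.0 kcal/mol, in electronic energy, above the two partners' complex. Set side by side, counting from the complex of both partners instead of the isolated molecules puts 11.9 kcal/mol on the electronic barrier. Beside it stands a barrier of 20.4 kcal/mol, in free energy, above the complex of the two partners. The potential was trained to match ωB97M-V with def2-TZVPD.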